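`C[SiH:4](C)[CH2:3]/[CH:8]=[CH:5]/c1ccc(C#N)cc1>>C[SiH:4](C)[C@H:5](c1ccc(C#N)cc1)[CH:8]=[CH2:3]`

`CC(C)C/[CH:5]=[CH:8]/[CH2:3][SiH:4](C)C>>CC(C)C[C@H:5]([CH:8]=[CH2:3])[SiH:4](C)C`

Read from left to right, both reactions drawn here are of one class: each is a 1,3-silyl shift of an allylsilane.

The single change between the two structures lies on C5: the 4-cyanophenyl member carries a 4-cyanophenyl group on that atom, and the isobutyl member carries an isobutyl group. The rest of the two reactants is the same. Each has a chain of three carbons, C3, C8 and C5. C3 is a methylene carbon bonded to the silicon atom Si4, which also bears two methyl groups and one hydrogen, and C8 and C5 are joined by a double bond. In both reactions the Si4-C5 bond forms and the Si4-C3 bond breaks, so the silicon passes from one end of the chain to the other. In the same step, C3-C8 rises to a double bond and C8-C5 drops to a single bond. The varied group therefore stands directly on an atom that gains a bond. In the 4-cyanophenyl member, C5 is bonded to a benzene ring, and the cyano group stands on the ring atom opposite that attachment. In the isobutyl member, C5 is bonded to a methylene carbon, which is joined to a carbon bearing two methyl groups. Each product has a terminal double bond between C8 and C3, and its C5 bears Si4, C8, one hydrogen and the varied group.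

The two barriers have the same kind of zero: the reactant at its lowest located minimum; the energies at both levels rest on the geometries optimised at B3LYP-D3(BJ)/def2-SVP; a gap is called only where it is larger than 1.0 kcal/mol; the barriers are given in electronic energy, in the gas phase.

At M06-2X/def2-TZVP one finds a barrier of 44.6 kcal/mol for the 4-cyanophenyl member and of 47.7 kcal/mol for the isobutyl member, a gap of 3.1 kcal/mol with the 4-cyanophenyl member as the lower.

The 4-cyanophenyl member's barrier stands at 46.5 kcal/mol and the isobutyl member's at 48.9 kcal/mol at ωB97M-V/def2-TZVP: the 4-cyanophenyl member has the lower barrier, by 2.4 kcal/mol.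

The 4-cyanophenyl member's barrier moves by +1.9 kcal/mol from M06-2X/def2-TZVP to ωB97M-V/def2-TZVP, the isobutyl member's by +1.2 kcal/mol; the isobutyl member's barrier less the 4-cyanophenyl member's makes a gap of +3.1 kcal/mol before the change and of +2.4 kcal/mol after, a move of 0.7 kcal/mol.

Taking the counted pairs of the class together, 245 pairs of 186 reactions, a barrier's move has a median size of 1.4 kcal/mol, a gap's move one of 0.2 kcal/mol, and eight of ten gaps move by no more than 0.6 kcal/mol; the order that is called at M06-2X/def2-TZVP, in 153 pairs, stands at ωB97M-V/def2-TZVP in 140, is turned round in none and is too close to call in 13; this pair is among those counted.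

Should a further pair of this class come up, the gap at M06-2X/def2-TZVP stands for the gap at ωB97M-V/def2-TZVP, give or take 0.6 kcal/mol in eight cases of ten; the barriers themselves move at least twice as far: 1.4 kcal/mol in the median against 0.2 kcal/mol; these numbers leave aside how near either level comes to the truth.

With 0.7 kcal/mol, the move of this pair's gap lies beyond the allowance of 0.6 kcal/mol; the pair's order holds: the 4-cyanophenyl member has the lower barrier at M06-2X/def2-TZVP and at ωB97M-V/def2-TZVP.

How often such an estimate holds was counted on some computed cases of the class; for further cases it may hold less often.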